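`FC(F)(F)[C:3]([CH:9]=[CH2:1])=[CH2:2].CC(=O)OC[CH:5]=[O:4]`

C1-C5 and C2-O4 are the two bonds to make, drawn here for the trifluoromethyl case: `FC(F)(F)[C:3]([CH:9]=[CH2:1])=[CH2:2].CC(=O)OC[CH:5]=[O:4]>>CC(=O)OC[C@H:5]1[CH2:1][CH:9]=[C:3](C(F)(F)F)[CH2:2][O:4]1`. The aldehyde carbon C5 goes onto the diene end C1, the aldehyde oxygen O4 goes onto the other diene end C2, and a ring of six atoms closes. Nothing comes apart outright, but C5-O4 drops to a single bond, C1-C9 drops to a single bond, C3-C2 drops to a single bond, and C9-C3 rises to a double bond.

The aldehyde partner `CC(=O)OC[CH:5]=[O:4]` stays as it is in both reactions. The one change is the group on C3: trifluoromethyl in `[CH2:1]=[CH:9][C:3](=[CH2:2])C(F)(F)F`, bromo in `[CH2:1]=[CH:9][C:3](=[CH2:2])Br`. C3 takes neither new bond, and it stands next to C2, the atom that picks up the oxygen. Swap that one group and three plain questions come up. How high is the barrier in each case? How do the two new bonds look at the transition state, with C2-O4 right beside the changed group? And where does the step end?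

The level is ωB97M-V/def2-TZVP//B3LYP-D3(BJ)/def2-SVP in the gas phase, the energies are given in electronic energy and a barrier is counted from the separated molecules, unless something else is named. In the calculation, from the bromo member to the trifluoromethyl member the barrier in electronic energy above the separated molecules at ωB97M-V/def2-TZVP//B3LYP-D3(BJ)/def2-SVP in the gas phase goes down by 2.7 kcal/mol, from 26.1 kcal/mol to 23.4 kcal/mol.

Now the two transition states, both exo in the calculation, with the reacting atoms in a ring of six atoms. Beside the changed group the bond to ask about is C2-O4, and then C1-C5 at the other end of the diene. How long is each, how far has each come, and how evenly do they change? By bond order is meant the Wiberg bond order in the IAO basis, at B3LYP-D3(BJ)/def2-SVP. The two members are about the same in the C1-C5 distance, the C2-O4 distance, the mean share of their change in bond order that the two forming bonds have made and the synchronicity, all at the transition state. Along the path, the transition state is central in both members.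

For the two ring products the calculation has it that the reaction energy in electronic energy between the separate, relaxed molecules of the two sides at ωB97M-V/def2-TZVP//B3LYP-D3(BJ)/def2-SVP in the gas phase for the bromo member, -28.9 kcal/mol, is higher than that for the trifluoromethyl member, -30.1 kcal/mol. One further look at the barrier: the barrier in electronic energy above the separated molecules at B3LYP-D3(BJ)/def2-SVP in the gas phase for the bromo member, 19.0 kcal/mol, is higher than that for the trifluoromethyl member, 16.7 kcal/mol.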